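`C[C@H:9]1[CH:3]=[C:4](c2ccccc2)[CH2:8][S:5]1(=O)=O`

What does changing the group on C4 do to the barrier for losing sulfur dioxide from these five-membered rings?

Let us begin with the drawings, before any energy. The phenyl member is `C[C@H:9]1[CH:3]=[C:4](c2ccccc2)[CH2:8][S:5]1(=O)=O` and the acetoxymethyl member is `CC(=O)OC[C:4]1=[CH:3][C@H:9](C)[S:5](=O)(=O)[CH2:8]1`. In each ring, S5 is bonded to two carbons: C8, a methylene carbon, and C9, which carries a methyl group. C3 and C4 share the ring double bond. The reaction breaks C9-S5 and C8-S5, and the sulfur leaves as sulfur dioxide. In the diene that remains, C3-C4 drops to a single bond, while C4-C8 and C9-C3 each rise to a double bond.

The one change stands on C4. That atom holds no bond to sulfur, but it is joined to C8, the carbon of a breaking bond, and its own bonds to C3 and C8 change order. In the phenyl member the ring is attached directly to C4. In the other member, C4 carries a methylene group bearing the ester.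

The forecaster reasoned that the effect would come through the pi system. It reasoned that a phenyl ring on C4 would conjugate with the developing diene and stabilise the transition state. The forecaster argued that this gain should outweigh the conjugation already present in the reactant. The acetoxymethyl group was expected to stay close to neutral, with no way to extend the conjugated system. The forecaster expected the phenyl member to have the lower barrier, and it guessed a figure for the gap.

What follows is electronic energy at ωB97M-V/def2-TZVP on geometries from B3LYP-D3(BJ)/def2-SVP in the gas phase wherever nothing else is named, with each barrier counted from the reactant at its lowest located minimum. The blind forecast that the phenyl member would have the lower barrier does not hold: the barrier in electronic energy above the reactant at its lowest located minimum at ωB97M-V/def2-TZVP//B3LYP-D3(BJ)/def2-SVP in the gas phase for the phenyl member, 32.5 kcal/mol, is higher than that for the acetoxymethyl member, 30.7 kcal/mol. As for the size of the gap, the blind forecast of 1.5 kcal/mol for the gap by which the phenyl member would lie below the other, both barriers taken in electronic energy above the reactant at its lowest located minimum at ωB97M-V/def2-TZVP//B3LYP-D3(BJ)/def2-SVP in the gas phase, came out 3.3 kcal/mol too large. In the calculation, the barrier in electronic energy above the reactant at its lowest located minimum at ωB97M-V/def2-TZVP//B3LYP-D3(BJ)/def2-SVP in the gas phase of the phenyl member lies 1.8 kcal/mol above that of the acetoxymethyl member.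

Now let us look inside each transition state. The bond orders are of Wiberg's kind, in the IAO basis and the charges are IAO charges, at B3LYP-D3(BJ)/def2-SVP. The bonds to ask about are C8-S5, whose carbon is joined to C4, and C9-S5, on the other side of the sulfur. The two members are about the same in the mean share of their change in bond order that the two breaking bonds have made, the charge on C9 and the charge on S5, all at the transition state. Within the phenyl member, C9-S5 is further along than C8-S5 at the transition state of the phenyl member.

Next, take C8 itself, the neighbour of the varied position. The phenyl member carries -0.36 e on C8 at the transition state of the phenyl member, and the acetoxymethyl member carries -0.34 e on C8 at the transition state of the acetoxymethyl member.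

How evenly do the two breaking bonds move? The phenyl member shows a synchronicity of 0.82 at the transition state of the phenyl member, and the acetoxymethyl member shows a synchronicity of 0.87 at the transition state of the acetoxymethyl member. Along the path, the transition state is central in both members.

Where does the step end? The reaction energy in electronic energy between the separate, relaxed molecules of the two sides at ωB97M-V/def2-TZVP//B3LYP-D3(BJ)/def2-SVP in the gas phase for the acetoxymethyl member, 17.7 kcal/mol, and that for the phenyl member, 18.5 kcal/mol, are about the same.

For you to set beside the first pair of barriers, the barrier in electronic energy above the reactant at its lowest located minimum at B3LYP-D3(BJ)/def2-SVP in the gas phase for the phenyl member, 19.7 kcal/mol, is higher than that for the acetoxymethyl member, 16.2 kcal/mol.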